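`C[C@:3](c1ccc(Cl)cc1)([CH2:5][CH:7]=[CH2:1])[CH:2]=[CH2:9]`

How high is the barrier of this step, and what number does each level of theory put on it?

Begin with the ring of six atoms in which the bonds change at the saddle point: C1, C7, C5, C3, C2 and C9. These six atoms lie roughly as in the boat form of cyclohexane. The step as drawn runs `C[C@:3](c1ccc(Cl)cc1)([CH2:5][CH:7]=[CH2:1])[CH:2]=[CH2:9]>>C/[C:3](c1ccc(Cl)cc1)=[CH:2]\[CH2:9][CH2:1][CH:7]=[CH2:5]`.

The step drawn here, read from left to right, is a Cope rearrangement.

Read the left side of the drawing. C3 carries a methyl group, a chlorophenyl group and two carbon chains: C2 with C9, joined by a double bond, and C5 with C7 and C1, where C7 and C1 share the double bond. On the right side, C1-C9 forms and C5-C3 breaks. C7-C5 rises to a double bond and C3-C2 rises to a double bond. C1-C7 drops to a single bond and C2-C9 drops to a single bond.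

The saddle point and the minima on both sides were optimised at B3LYP-D3(BJ)/def2-SVP, and every other level here is a single point on those geometries. Two questions are open. How high does the saddle point stand above the reactant at each level? And how far does each single point stand from the level of the geometries?

Now to the energies: unless the sentence names something else, read every energy as electronic energy at B3LYP-D3(BJ)/def2-SVP in the gas phase and every barrier as measured from the reactant at its lowest located minimum.

For the level of the geometries, the calculation arrives at a barrier that comes to 35.2 kcal/mol in electronic energy above the reactant at its lowest located minimum at B3LYP-D3(BJ)/def2-SVP in the gas phase. The first single point brings a barrier that comes to 42.6 kcal/mol in electronic energy above the reactant at its lowest located minimum at M06-2X/6-311+G(d,p)//B3LYP-D3(BJ)/def2-SVP in the gas phase. Next comes a barrier that comes to 45.1 kcal/mol in electronic energy above the reactant at its lowest located minimum at ωB97M-V/def2-TZVP//B3LYP-D3(BJ)/def2-SVP in the gas phase.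

Three levels remain, and they share one name and differ in basis set. The first of them brings a barrier that comes to 45.1 kcal/mol in electronic energy above the reactant at its lowest located minimum at ωB97X-D/def2-SVP//B3LYP-D3(BJ)/def2-SVP in the gas phase. The second brings a barrier that comes to 44.6 kcal/mol in electronic energy above the reactant at its lowest located minimum at ωB97X-D/6-311+G(d,p)//B3LYP-D3(BJ)/def2-SVP in the gas phase. The third brings a barrier that comes to 44.2 kcal/mol in electronic energy above the reactant at its lowest located minimum at ωB97X-D/def2-TZVP//B3LYP-D3(BJ)/def2-SVP in the gas phase.

Now look at the far end of the path, where the product stands, and take the levels in the same order. The step starts with a -5.8 kcal/mol reaction energy in electronic energy between the reactant and the product, each at its lowest located minimum at B3LYP-D3(BJ)/def2-SVP in the gas phase. Beside it stands a -3.2 kcal/mol reaction energy in electronic energy between the reactant and the product, each at its lowest located minimum at M06-2X/6-311+G(d,p)//B3LYP-D3(BJ)/def2-SVP in the gas phase. Next comes a -3.3 kcal/mol reaction energy in electronic energy between the reactant and the product, each at its lowest located minimum at ωB97M-V/def2-TZVP//B3LYP-D3(BJ)/def2-SVP in the gas phase. For the three levels that share a name, there is a -4.9 kcal/mol reaction energy in electronic energy between the reactant and the product, each at its lowest located minimum at ωB97X-D/def2-SVP//B3LYP-D3(BJ)/def2-SVP in the gas phase. Then comes a -4.1 kcal/mol reaction energy in electronic energy between the reactant and the product, each at its lowest located minimum at ωB97X-D/6-311+G(d,p)//B3LYP-D3(BJ)/def2-SVP in the gas phase. The third entry is a -4.8 kcal/mol reaction energy in electronic energy between the reactant and the product, each at its lowest located minimum at ωB97X-D/def2-TZVP//B3LYP-D3(BJ)/def2-SVP in the gas phase.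

That leaves the second question, the shift of each barrier, again in the same order. To begin, set against B3LYP-D3(BJ)/def2-SVP, M06-2X/6-311+G(d,p)//B3LYP-D3(BJ)/def2-SVP raises the barrier, counted from the reactant at its lowest located minimum, by 7.4 kcal/mol; both barriers are in electronic energy in the gas phase. Next, set against B3LYP-D3(BJ)/def2-SVP, ωB97M-V/def2-TZVP//B3LYP-D3(BJ)/def2-SVP raises the barrier, counted from the reactant at its lowest located minimum, by 9.9 kcal/mol; both barriers are in electronic energy in the gas phase. Among the three levels that share a name, set against B3LYP-D3(BJ)/def2-SVP, ωB97X-D/def2-SVP//B3LYP-D3(BJ)/def2-SVP raises the barrier, counted from the reactant at its lowest located minimum, by 9.9 kcal/mol; both barriers are in electronic energy in the gas phase. Then, set against B3LYP-D3(BJ)/def2-SVP, ωB97X-D/6-311+G(d,p)//B3LYP-D3(BJ)/def2-SVP raises the barrier, counted from the reactant at its lowest located minimum, by 9.4 kcal/mol; both barriers are in electronic energy in the gas phase. And for the third of them, set against B3LYP-D3(BJ)/def2-SVP, ωB97X-D/def2-TZVP//B3LYP-D3(BJ)/def2-SVP raises the barrier, counted from the reactant at its lowest located minimum, by 9.0 kcal/mol; both barriers are in electronic energy in the gas phase.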